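`C=[CH:8][C:1](=O)[O:9][C:7](N)=O`

The bonds that have to be made and broken, C7-C8, C1-C8 and C7-O9, lie between the labelled atoms of `C=[CH:8][C:1](=O)[O:9][C:7](N)=O>>C=[CH:8][C:7](N)=O.O=[C:1]=[O:9]`. The class of this step gathers steps that start from one molecule, drawn from two public data sets and recomputed at one level, in each of which, as here, a carbon-carbon bond forms, a carbon-carbon bond breaks, a carbon-oxygen bond breaks and a carbon-oxygen single bond becomes a double bond. For the class it counts which bonds change and which of them share an atom, nothing else in the molecule; no member has more than 10 non-hydrogen atoms. The reactant `C=[CH:8][C:1](=O)[O:9][C:7](N)=O` is a single open-chain molecule with eight non-hydrogen atoms. At one end stands a vinyl group, whose inner carbon C8 bears one hydrogen and is double-bonded to a methylene end. C8 is bonded to the carbonyl carbon C1, which carries a doubly bonded oxygen beside the bridging oxygen O9. O9 links C1 to a second carbonyl carbon, C7, and C7 bears a doubly bonded oxygen and an amino group. Along the chain, C1 and O9 stand between C8 and C7. C7-C8 forms between the vinyl carbon and the carbonyl carbon that bears the amino group. C1-C8 breaks, and C7-O9 breaks. C1-O9 rises to a double bond. At the saddle point, the reacting atoms C1, O9, C7 and C8 make up a ring of four atoms. The one reactant gives two molecules. In acrylamide, `C=[CH:8][C:7](N)=O`, C7 now bears the vinyl group in place of O9. In carbon dioxide, `O=[C:1]=[O:9]`, C1 now bears two doubly bonded oxygens, one of them O9. B3LYP-D3(BJ)/def2-SVP for energies, geometries and harmonic frequencies alike, an ideal gas at 298.15 K and 1 atm; in this class one molecule passes through the saddle point, and barriers count from the minimum at the reactant end of the path. Zero-point energy, thermal enthalpy and entropy all change on the way up; the first two changes, and minus the temperature times the third, make the electronic barrier a free energy of activation. This step's barrier goes from 65.3 kcal/mol in electronic energy to 64.0 kcal/mol in free energy: by -1.3 kcal/mol. Counted over 101 of the class's steps, the correction has a median of -2.6 kcal/mol; the middle four fifths reach from -4.7 kcal/mol to -1.3 kcal/mol; the step told here lies at the upper end of that range. With only the electronic barrier of a further step in hand: take off 2.6 kcal/mol, keep 2.1 kcal/mol as margin; at least four of five counted steps lay inside. What the median correction gives here, 62.7 kcal/mol, misses the computed 64.0 kcal/mol by 1.3 kcal/mol: inside the margin.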